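For the step `C[Se@@:9]([CH2:6][C:3](c1cccc([N+](=O)[O-])c1)=[CH2:8])=[O:2]>>C[Se:9][O:2][CH2:8][C:3](c1cccc([N+](=O)[O-])c1)=[CH2:6]`, what are the barrier, the lengths of the changing bonds at the transition state and the position of that transition state?

The forecaster could see the structures, the bonds that change, the level, the medium and what was asked; it saw no number of the calculation. As drawn, from left to right, this step is a [2,3]-sigmatropic rearrangement of an allylic sulfoxide or selenoxide (the Mislow-Evans type). In the reactant, Se9 is bonded to a methyl carbon, to C6 and, by a double bond, to O2. C6 is joined to C3, which bears the meta-nitrophenyl group and is double-bonded to C8. In the product, O2 is bonded to Se9 and C8, and C3 is double-bonded to C6. So C8-O2 forms and C6-Se9 breaks. C8-C3 drops to a single bond, C3-C6 rises to a double bond and Se9-O2 drops to a single bond. The reacting atoms form a ring of five atoms at the transition state.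

The forecaster reasoned that the selenium-oxygen double bond was a weak and polarized bond. The product should offer a normal carbon-oxygen single bond and a selenium-oxygen single bond, and selenium should readily move to a lower formal oxidation state. The step should therefore be quite exothermic. The forecaster inferred a facile step from this driving force. The meta-nitrophenyl group on C3 was thought to stand out of direct conjugation with the developing bonds at C6 and C8. The forecaster judged that its mild effects on the allyl fragment and on the alkene terminus would roughly cancel. The forecaster reasoned from these points to a single figure for the barrier.

For the geometry, the forecaster expected the breaking C6-Se9 bond to be stretched well past its normal length. It reasoned that the forming C8-O2 bond would remain long because the exothermic character would shift the transition state toward the reactant side. It judged that both partial bonds would stand about midway. The forecaster concluded that the transition state would be central.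

Now the energies. The level is ωB97M-V/def2-TZVP//B3LYP-D3(BJ)/def2-SVP in the gas phase, the energies are given in electronic energy and a barrier is counted from the reactant at its lowest located minimum, unless something else is named. For this step the calculation gives a 15.9 kcal/mol barrier in electronic energy above the reactant at its lowest located minimum at ωB97M-V/def2-TZVP//B3LYP-D3(BJ)/def2-SVP in the gas phase. The blind forecast of 17.0 kcal/mol for the barrier in electronic energy above the reactant at its lowest located minimum at ωB97M-V/def2-TZVP//B3LYP-D3(BJ)/def2-SVP in the gas phase lies 1.1 kcal/mol over the calculated value and counts as a hit. The far side of the saddle point brings a reaction energy of -14.5 kcal/mol in electronic energy between the reactant and the product, each at its lowest located minimum at ωB97M-V/def2-TZVP//B3LYP-D3(BJ)/def2-SVP in the gas phase.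

Next comes the geometry, beginning with the new bond. The product has C8-O2 measuring 1.43 Å at the product end of the path, and the optimised transition structure has C8-O2 measuring 2.10 Å at the transition state. The forecast of 2.10 Å for C8-O2 is exactly the calculated value and counts as a hit. The bond that breaks starts from C6-Se9 measuring 2.06 Å at the reactant end of the path and stands in the saddle point with C6-Se9 measuring 2.47 Å at the transition state. The forecast of 2.35 Å for C6-Se9 is 0.12 Å shorter than the calculated value and counts as a hit.

The remaining question is the position of the transition state on the path. Charges are IAO charges and bond orders are Wiberg bond orders in the IAO basis, at B3LYP-D3(BJ)/def2-SVP. The two drawn bond changes appear as a C8-O2 bond order of 0.34 at the transition state and a C6-Se9 bond order of 0.45. The allyl frame carries a C3-C6 bond order of 1.35 and a C8-C3 bond order of 1.47. The link between selenium and oxygen carries an Se9-O2 bond order of 1.16. Across the same stretch of path, the charge on selenium runs from 1.07 e on Se9 at the reactant end of the path to 0.77 e on Se9 at the transition state. The charge on oxygen runs from -0.87 e on O2 at the reactant end of the path to -0.72 e on O2 at the transition state. Along the path the bonds change in one stage. C8-O2 has covered 34% of the way to its product bond order at the transition state, and C6-Se9 has covered 42% of the way to its product bond order. On average the two forming and breaking bonds stand at 38% of their change in bond order, and the calculation assigns a synchronicity of 0.90 at the transition state. The blind forecast that the transition state would be central does not hold: the transition state is early.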